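Stand with me at the reactant end of the path, where every bond is still as drawn. The molecule is `C[C:7](N[O:8][CH:2]=O)=[CH2:4]`. Read the chain with me. C7 carries a methyl group, the methylene carbon C4 through a double bond, and a nitrogen. That nitrogen is bonded to O8, and O8 holds the formyl carbon C2. The product is `C[C@:7]1([CH2:4][CH:2]=O)N[O:8]1`, in which C7, the nitrogen and O8 make a ring of three atoms and the formyl group hangs on C4.

What has to happen to get there? C2-O8 breaks, so the formyl carbon leaves the oxygen. C2-C4 forms, so that same carbon arrives on the methylene end. C7-O8 forms and closes the small ring. C7-C4 drops to a single bond. The reacting atoms C2, C4, C7 and O8 form a ring of four atoms at the transition state.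

That leaves you with three questions. Where on the path does the transition state lie? Does the formyl carbon let go of the oxygen while it takes hold of the carbon, or in separate moves? And how high is the barrier?

Two conventions, then we walk. For every bond order you will hear, bond orders are Wiberg bond orders in the IAO basis. For the energies, barriers are counted from the minimum at the reactant end of the path; unless something else is named they are given in electronic energy, in the gas phase, at B3LYP-D3(BJ)/def2-SVP.

Our opening stop is near the start of the stretch. Keep your eye on the formyl carbon and its two partners, and on the gap across which the ring must close: 26% into the stretch of the path in which the bonds change, the electronic energy at B3LYP-D3(BJ)/def2-SVP in the gas phase stands at 45.2 kcal/mol above the minimum at the reactant end of the path; C2-C4 is 2.24 Å long (bond order 0.13), C7-O8 is 2.09 Å long (0.04), C2-O8 is 1.51 Å long (0.84).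

Where is the top? In the calculation the transition state lies at 55% of the stretch of the path in which the bonds change. How high is it? For the path itself the calculation finds a barrier in electronic energy above the minimum at the reactant end of the path at B3LYP-D3(BJ)/def2-SVP in the gas phase that comes to 65.4 kcal/mol. A single-point energy on the same geometries yields a barrier in electronic energy above the minimum at the reactant end of the path at ωB97M-V/def2-TZVP//B3LYP-D3(BJ)/def2-SVP in the gas phase that comes to 64.1 kcal/mol.

Now the question about the formyl carbon and its two bonds. The bond orders followed from point to point show that along the path C2-C4 and C2-O8 change together. And the ring closure at the top? The computed structure there shows that at the transition state, C7-O8 is less advanced than C2-C4.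

Walk on over the top to the product end. Look at the same three distances again, and ask yourself what each pair of atoms now is to the other: 98% into the stretch of the path in which the bonds change, the electronic energy at B3LYP-D3(BJ)/def2-SVP in the gas phase stands at 29.6 kcal/mol above the minimum at the reactant end of the path; C2-C4 is 1.53 Å long (bond order 0.95), C7-O8 is 1.46 Å long (0.87), C2-O8 is 2.18 Å long (0.09).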